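`c1n[cH:6][n:9][n:2][cH:3]1.C[C:5]#[C:1]Br`

The alkyne carries a methyl group on C5 and a bromine atom on C1. In the triazine ring C3 and C6 each bear a hydrogen; C3 stands next to N2, C6 stands next to N9, and N2 and N9 are bonded to each other. The reaction as drawn is `c1n[cH:6][n:9][n:2][cH:3]1.C[C:5]#[C:1]Br>>C[c:5]1[cH:3]cn[cH:6][c:1]1Br.[N:2]#[N:9]`.

Reading from left to right, C3-C5 and C6-C1 form, while C3-N2 and N9-C6 break, and N2 and N9 leave the ring as dinitrogen. The step drawn here, read from left to right, is a Diels-Alder reaction of a triazine or pyridazine with an alkyne in which dinitrogen leaves in the same kinetic step. From the saddle point the path followed at this level leads down to the aromatic ring and dinitrogen and passes the bicyclic adduct's geometry without stopping at a minimum.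

How high is the saddle point of this path? And which number does the word barrier stand for, while the kind of energy and the starting point of the count are still open?

Every number needs a convention. The setting, unless another is named: electronic energy, ωB97M-V/def2-TZVP//B3LYP-D3(BJ)/def2-SVP, the gas phase, with a barrier measured from the separated molecules. In that setting the calculation gives a 25.1 kcal/mol barrier in electronic energy above the separated molecules at ωB97M-V/def2-TZVP//B3LYP-D3(BJ)/def2-SVP in the gas phase.

What does zero-point energy do to that figure? With it, the step has a 26.1 kcal/mol barrier in electronic energy with zero-point energy above the separated molecules at ωB97M-V/def2-TZVP//B3LYP-D3(BJ)/def2-SVP in the gas phase.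

Enthalpy is the next kind of energy. The enthalpy of activation is the difference in enthalpy between the saddle point and the starting molecules, the heat taken up at constant pressure on the way to the saddle point. For this step the calculation arrives at a 25.4 kcal/mol barrier in enthalpy above the separated molecules at ωB97M-V/def2-TZVP//B3LYP-D3(BJ)/def2-SVP in the gas phase.

Free energy comes in several forms. With every vibration treated as harmonic, the step has a 38.0 kcal/mol barrier in free energy (harmonic, 1 atm) above the separated molecules at ωB97M-V/def2-TZVP//B3LYP-D3(BJ)/def2-SVP in the gas phase. Handling the low modes after Grimme leads to a 38.3 kcal/mol barrier in free energy (low modes after Grimme, 1 atm) above the separated molecules at ωB97M-V/def2-TZVP//B3LYP-D3(BJ)/def2-SVP in the gas phase.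

The standard state is a further choice. The harmonic treatment then gives a 36.1 kcal/mol barrier in free energy (harmonic, 1 M) above the separated molecules at ωB97M-V/def2-TZVP//B3LYP-D3(BJ)/def2-SVP in the gas phase. The treatment after Grimme gives a 36.4 kcal/mol barrier in free energy (low modes after Grimme, 1 M) above the separated molecules at ωB97M-V/def2-TZVP//B3LYP-D3(BJ)/def2-SVP in the gas phase.

From where is the barrier counted? Up to here the count has started from the separated molecules. The two partners also form a complex at the reactant end of the path, and that minimum is a starting point of its own. Counted from it, the saddle point has a 30.2 kcal/mol barrier in electronic energy above the complex of the two partners at ωB97M-V/def2-TZVP//B3LYP-D3(BJ)/def2-SVP in the gas phase. In free energy with low modes after Grimme, the same complex gives a 32.2 kcal/mol barrier in free energy (low modes after Grimme, 1 atm) above the complex of the two partners at ωB97M-V/def2-TZVP//B3LYP-D3(BJ)/def2-SVP in the gas phase.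

Where does the step lead? It leads to `C[c:5]1[cH:3]cn[cH:6][c:1]1Br` and `N#N`, with the bromine on C1 and the methyl group on C5 as neighbours in the new ring.

The step ends at a reaction energy that comes to -103.0 kcal/mol in electronic energy between the minima at the two ends of the path at ωB97M-V/def2-TZVP//B3LYP-D3(BJ)/def2-SVP in the gas phase.

The same path shows a reaction energy that comes to -99.3 kcal/mol in electronic energy between the minima at the two ends of the path at B3LYP-D3(BJ)/def2-SVP in the gas phase.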